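`N[NH:8][CH2:1][NH:2][CH:9]=O`

Read along the chain of the reactant, `NNCNC=O`, and the groups at the reacting atoms are plain: N8 carries an amino group and one hydrogen, C1 is a methylene carbon between two nitrogens, and N2 carries one hydrogen and the formyl group, whose carbon is C9. The step as drawn is `N[NH:8][CH2:1][NH:2][CH:9]=O>>[NH:2]=[CH2:1].N[NH:8][CH:9]=O`. What changes in this step is this: a carbon-nitrogen bond forms, two carbon-nitrogen bonds break and a carbon-nitrogen single bond becomes a double bond; the class of this step holds steps that start from one molecule, taken from a public data set and computed anew, that share one pattern of such changes with it. The class takes in which changing bonds share an atom and leaves out all else in a structure; in size the members go up to 10 non-hydrogen atoms. The reactant is one open-chain molecule with a hydrazine end and a formamide end, and the step splits the chain into two molecules. N8-C9 forms and N2-C9 breaks: the formyl group passes from N2 to N8. C1-N8 breaks as well, and C1-N2 rises to a double bond. At the saddle point the reacting atoms form a ring of four atoms. The new bonds sit in two products: `[CH2:1]=[NH:2]`, methanimine, has the carbon-nitrogen double bond between C1 and N2, with two hydrogens on C1 and one on N2, and `N[NH:8][CH:9]=O`, formylhydrazine, has C9 bonded to N8, which now bears the amino group, one hydrogen and the formyl group. Electronic energies in the gas phase, barriers from the minimum at the reactant end of the path; both levels on geometries from B3LYP-D3(BJ)/def2-SVP. This step's barrier reads 66.6 kcal/mol at B3LYP/def2-SVP and 65.3 kcal/mol at B3LYP-D3(BJ)/def2-SVP, a move by -1.3 kcal/mol. The 162 steps of its class computed alike show -0.7 kcal/mol in the median for that change, eight of ten between -1.6 kcal/mol and +0.2 kcal/mol: this step lies inside that span. Here the allowance outweighs the class's median move, -0.7 kcal/mol; what carries over to a next step computed alike is the barrier at B3LYP/def2-SVP plus the class's median, with an allowance of 0.9 kcal/mol, as an estimate of the barrier at B3LYP-D3(BJ)/def2-SVP: it held in eight of ten or more of these steps. Taken as it is, this step's barrier at B3LYP/def2-SVP misses the one at B3LYP-D3(BJ)/def2-SVP by 1.3 kcal/mol; with the median added the sum reads 65.9 kcal/mol and misses by 0.6 kcal/mol: within the allowance. The 162 steps counted include this step.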